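`C/[C:3](N)=[CH:9]\[CH:8]=[CH:6]/N`

Which bonds between C3, C6, C8 and C9 have to be made and broken in `C/[C:3](N)=[CH:9]\[CH:8]=[CH:6]/N>>C[C@@:3]1(N)[C@H:6](N)[CH:8]=[CH:9]1`? A carbon-carbon bond forms, a carbon-carbon single bond becomes a double bond and two carbon-carbon double bonds become single bonds: this step and the other members of its class, steps that start from one molecule, taken from a public data set and computed anew, share this pattern of bonds. The class takes in which changing bonds share an atom and leaves out all else in a structure; in size the members go up to 10 non-hydrogen atoms.

Start with the left side. You have an open chain of four carbons, C3, C9, C8 and C6: a diene with its double bonds at C3-C9 and C6-C8, joined through the single bond C9-C8. What sits on the ends of that chain? C3 carries a methyl group and an amino group, and C6 carries an amino group and one hydrogen, while C9 and C8 carry one hydrogen each. As drawn, the methyl group on C3 stands cis to C8 across C3-C9, and the amino group on C6 stands cis to C9 across C6-C8. Now the changes. C3-C6 forms between the two chain ends. C3-C9 drops to a single bond, C6-C8 drops to a single bond, and C9-C8 rises to a double bond. What do you get? A cyclobutene, a four-membered carbon ring with its one double bond at C9-C8. C3 is now a stereocentre bearing the methyl and amino groups, and C6 is a stereocentre bearing its amino group and hydrogen.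

The geometries come from B3LYP-D3(BJ)/def2-SVP; the barriers, electronic energies in the gas phase, count from the minimum at the reactant end of the path. This step's barrier is 49.2 kcal/mol at B3LYP/def2-SVP and 48.2 kcal/mol at B3LYP-D3(BJ)/def2-SVP: it moves by -1.0 kcal/mol. Its class, 388 steps computed alike, has a median of -0.5 kcal/mol for that change, with eight of ten from -1.2 kcal/mol to +0.1 kcal/mol: this step lies inside that span. A small median move, -0.5 kcal/mol: the allowance is what to mind; what carries over to a next step computed alike is the barrier at B3LYP/def2-SVP plus the class's median, with an allowance of 0.7 kcal/mol, as an estimate of the barrier at B3LYP-D3(BJ)/def2-SVP: the sum lay that near in eight of ten or more of the steps counted. Left as it stands, this step's 49.2 kcal/mol at B3LYP/def2-SVP lies 1.0 kcal/mol from its barrier at B3LYP-D3(BJ)/def2-SVP; with the median added the sum reads 48.7 kcal/mol and misses by 0.5 kcal/mol: within the allowance. This step is itself among the 388 steps counted.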